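Take the two reactants of the first member as drawn, `C1CC1[N+:2](=[CH2:4])[O-:5]` and `C[C:8](C)=[CH:6]C(F)(F)F`, and ask what sits on the atoms that will react. In the dipole, N2 is the middle atom. It carries a cyclopropyl group and is flanked by the oxygen O5 and the methylene end C4. In the alkene, C8 carries two methyl groups, and C6 carries one hydrogen and the trifluoromethyl group. Which atoms meet? The drawn reaction tells you: `C1CC1[N+:2](=[CH2:4])[O-:5].C[C:8](C)=[CH:6]C(F)(F)F>>C[C:8]1(C)[O:5][N:2](C2CC2)[CH2:4][C@@H:6]1C(F)(F)F`. Two bonds form, C4-C6 and O5-C8, and at the transition state the reacting atoms make a ring of five atoms. C4-N2 drops to a single bond, and C6-C8 drops to a single bond as well. In the product, `C[C:8]1(C)[O:5][N:2](C2CC2)[CH2:4][C@@H:6]1C(F)(F)F`, the cyclopropyl group is still on N2 and the varied group is still on C6.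

What changes from member to member? One position alone, the group on C6. The dipole and the two methyl groups on C8 are common to all four. Beside the trifluoromethyl member stands the trifluoromethoxy member, with the alkene `C[C:8](C)=[CH:6]OC(F)(F)F`. Here an oxygen stands between C6 and a carbon with three fluorines. The difluoromethyl member has `C[C:8](C)=[CH:6]C(F)F`, where the carbon on C6 bears two fluorines and a hydrogen. The trifluoroacetyl member has `C[C:8](C)=[CH:6]C(=O)C(F)(F)F`, where C6 is bonded to a carbonyl carbon, and that carbon carries a carbon with three fluorines. Now sort them by the atom bonded to C6, and you get three groups. The trifluoromethyl and difluoromethyl members put a fluorinated carbon there, the trifluoromethoxy member puts an oxygen there, and the trifluoroacetyl member puts a carbonyl carbon there. Notice where the variation sits: on the alkene carbon that meets C4, right next to C8.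

What would you forecast from these drawings? Here is what a blind forecaster reasoned before any number existed. The forecaster reasoned that the trifluoroacetyl group would withdraw strongly and by conjugation. It reasoned that this group would lower the alkene's empty orbital and, mistakenly, that it would concentrate that orbital on C6, where the carbon of the dipole should attack; such a group in fact makes that orbital larger on the far carbon, C8. The forecaster expected that this member would have the lowest barrier by a clear margin. The trifluoromethyl and difluoromethyl groups should withdraw inductively alone, and the forecaster judged that they would activate the alkene more weakly. It argued that the trifluoromethyl group would pull harder, so that member should come second and the difluoromethyl member third. The trifluoromethoxy group was thought to place the electron density of the alkene on C8. The forecaster reasoned that the carbon of the dipole would then be joining the mismatched end, C6. It also judged that this alkene would not be electron-poor enough for the opposite pairing to gain much. The forecaster concluded that this mismatch would leave the trifluoromethoxy member with the highest barrier.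

Now to the calculation. Before the first energy, one convention: unless the sentence names something else, read every energy as electronic energy at ωB97M-V/def2-TZVP on geometries from B3LYP-D3(BJ)/def2-SVP in the gas phase and every barrier as measured from the separated molecules. The members are compared by their exo transition states, and the endo ones are left out. How do the four climbs line up? The blind forecast that the barriers would rise in the order the trifluoroacetyl member, the trifluoromethyl member, the difluoromethyl member and the trifluoromethoxy member holds as far as the calculation tells them apart: in rising order of the barrier in electronic energy above the separated molecules at ωB97M-V/def2-TZVP//B3LYP-D3(BJ)/def2-SVP in the gas phase: the trifluoroacetyl member, 7.7 kcal/mol; the trifluoromethyl member, 12.7 kcal/mol, and the difluoromethyl member, 13.1 kcal/mol, about the same; the trifluoromethoxy member, 16.0 kcal/mol. The series covers a range of 8.3 kcal/mol between the lowest and the highest value of the barrier in electronic energy above the separated molecules at ωB97M-V/def2-TZVP//B3LYP-D3(BJ)/def2-SVP in the gas phase in the series.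

Look past the saddle point to the finished ring, and you meet the reaction energies: in rising order of the reaction energy in electronic energy between the separate, relaxed molecules of the two sides at ωB97M-V/def2-TZVP//B3LYP-D3(BJ)/def2-SVP in the gas phase: the difluoromethyl member, -38.8 kcal/mol; the trifluoromethyl member, -36.8 kcal/mol, and the trifluoromethoxy member, -36.5 kcal/mol, about the same; the trifluoroacetyl member, -33.2 kcal/mol.

Back to the transition states, where three other quantities wait: a distance, the progress of the new bonds, and the charges. One more convention comes in here: the charges are IAO charges and the bond orders are of Wiberg's kind, in the IAO basis, at B3LYP-D3(BJ)/def2-SVP. Begin with the distance. How long is the forming bond from O5 to C8 at each transition state? In rising order of the length of O5-C8 at the transition state: the trifluoroacetyl member, 1.90 Å; the trifluoromethyl member, 2.09 Å; the trifluoromethoxy member, 2.13 Å, and the difluoromethyl member, 2.14 Å, about the same. Does the barrier go along with the O5-C8 distance?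

Among the four members, in every pair that differs in both, the lower barrier in electronic energy above the separated molecules at ωB97M-V/def2-TZVP//B3LYP-D3(BJ)/def2-SVP in the gas phase goes with the shorter O5-C8 distance at the transition state; in one further pair the barrier differs though that distance does not.

Turn now to the bond orders of the two new bonds. How far has O5-C8 come in each member? In rising order of the share of its change in bond order that O5-C8 has made at the transition state: the difluoromethyl member, 34%, and the trifluoromethoxy member, 35%, and the trifluoromethyl member, 37%, about the same; the trifluoroacetyl member, 51%. And C4-C6, the bond to the carbon with the varied group? C4-C6 has made 37% of its change in bond order at the transition state of the trifluoromethyl member, and C4-C6 has made 40% of its change in bond order at the transition state of the trifluoromethoxy member. For the remaining two members, C4-C6 has made 38% of its change in bond order at the transition state of the difluoromethyl member, and C4-C6 has made 34% of its change in bond order at the transition state of the trifluoroacetyl member. What of the two bonds within one member? At the transition state of the trifluoromethyl member, C4-C6 and O5-C8 are about equally far along, and at the transition state of the difluoromethyl member, C4-C6 and O5-C8 are about equally far along. Where on the path do the saddle points lie? The transition state of the trifluoromethyl member is early, and the transition state of the trifluoromethoxy member is early. Likewise, the transition state of the difluoromethyl member is early, and the transition state of the trifluoroacetyl member is central.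

Now come the charges, read atom by atom. Start in the dipole, at the two atoms that bond to the alkene. On the carbon end, in rising order of the charge on C4 at the transition state: the trifluoromethoxy member, -0.19 e, and the trifluoromethyl member, -0.19 e, and the difluoromethyl member, -0.18 e, about the same; the trifluoroacetyl member, -0.15 e. On the oxygen end, in rising order of the charge on O5 at the transition state: the difluoromethyl member, -0.45 e, and the trifluoromethoxy member, -0.45 e, and the trifluoromethyl member, -0.44 e, about the same; the trifluoroacetyl member, -0.41 e. Over on the alkene, the calculation has 0.12 e on C8 at the transition state of the trifluoromethyl member and 0.09 e on C8 at the transition state of the trifluoromethoxy member. The other two members carry 0.11 e on C8 at the transition state of the difluoromethyl member and 0.17 e on C8 at the transition state of the trifluoroacetyl member. The atom with the varied group comes next. What does C6 carry? In rising order of the charge on C6 at the transition state: the trifluoroacetyl member, -0.27 e, and the trifluoromethyl member, -0.27 e, about the same; the difluoromethyl member, -0.23 e; the trifluoromethoxy member, -0.03 e. Does the barrier go along with the charge on C6?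

Among the four members, in every pair that differs in both, the lower barrier in electronic energy above the separated molecules at ωB97M-V/def2-TZVP//B3LYP-D3(BJ)/def2-SVP in the gas phase goes with the more negative charge on C6 at the transition state; in one further pair the barrier differs though that charge does not.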